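`CN1[CH2:5][CH:8]=[C:9](C2CCC2)[CH2:1]1`

A methyl group on the ring nitrogen and a cyclobutyl group on C9 are the two substituents of the reactant in the reaction `CN1[CH2:5][CH:8]=[C:9](C2CCC2)[CH2:1]1>>Cn1[cH:5][cH:8][c:9](C2CCC2)[cH:1]1.[H][H]`. The step drawn here, read from left to right, is a loss of dihydrogen from a five-membered ring (a 1,4-elimination across the ring).

What does the reactant look like? Its ring holds one nitrogen and four carbons, and runs from the nitrogen through C5, C8, C9 and C1 back to the nitrogen. The ring has one double bond, C8-C9. C8 bears one hydrogen. C9 bears no hydrogen; it carries the cyclobutyl group, itself a ring of four carbons.

Which atoms give up hydrogen? C5 and C1 are the two methylene carbons of the ring, each bonded to the ring nitrogen and each bearing two hydrogens. One hydrogen is lost from each: H5 from C5 and H1 from C1. The neighbours of these two carbons differ as drawn: C5 is bonded to C8, which bears a hydrogen, and C1 is bonded to C9, which bears the cyclobutyl group.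

Which bonds break and which form? C5-H5 breaks and C1-H1 breaks. The one new bond is H5-H1, and it makes the dihydrogen molecule, the second product. No new bond joins two ring atoms.

What happens inside the ring? C5-C8 rises to a double bond, C9-C1 rises to a double bond, and C8-C9 drops to a single bond. The bonds to the ring nitrogen, to the methyl group and to the cyclobutyl group are drawn alike on both sides.

What is new in the product? The ring is now a pyrrole, still carrying the methyl and cyclobutyl groups, and C5 and C1 now bear one hydrogen each.

B3LYP-D3(BJ)/def2-SVP for energies, geometries and harmonic frequencies alike, an ideal gas at 298.15 K and 1 atm; in this class one molecule passes through the saddle point, and barriers count from the reactant at its lowest located minimum. From electronic to Gibbs free energy a barrier adds three changes: zero-point energy, thermal enthalpy, and entropy times minus the temperature. 46.3 kcal/mol in electronic energy, 42.1 kcal/mol in free energy: a correction of -4.2 kcal/mol. 159 reactions of the class are counted: their median correction is -4.1 kcal/mol, and four of five run from -4.8 kcal/mol to -3.7 kcal/mol; here it lies inside that range. For a further reaction of the class: its electronic barrier less 4.1 kcal/mol, margin 0.7 kcal/mol: enough in at least four of five counted reactions. For this reaction the median correction gives 42.2 kcal/mol, the computed barrier 42.1 kcal/mol: a gap of 0.1 kcal/mol, inside the margin.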